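Start at the reactant end of the path, with the four-membered ring intact and nothing taken on trust: `N#CCCC[N:2]1[C:6](=O)[N:7](CCCC#N)[C:9]1=O>>N#CCCC[N:2]=[C:6]=O.N#CCCC[N:7]=[C:9]=O`. The step drawn here, read from left to right, is an uncatalysed cycloreversion of an isocyanate dimer (a 1,3-diazetidine-2,4-dione), computed in the gas phase.

Read the drawing with care. The ring has four atoms, N2, C6, N7 and C9, with nitrogen and carbon in turn around it. N2 is bonded to C6 and C9, and N7 is bonded to the same two carbons. C6 and C9 each carry a carbonyl oxygen outside the ring. N2 and N7 each carry a chain of three methylene groups that ends in a cyano group, and neither chain takes part in any drawn change. Two ring bonds must break: N2-C9 and C6-N7. The other two ring bonds stay, and each rises to a double bond: N2-C6 in one molecule, N7-C9 in the other. The two products are the same molecule, `N#CCCCN=C=O`, drawn twice with different labels. The drawing names the bonds that go; sequence, height and the place of the transition state remain to be tested.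

Numbers come next, and a sceptic wants their terms stated. Here, unless something else is named, an energy here is an electronic energy at B3LYP-D3(BJ)/def2-SVP in the gas phase and a barrier is counted from the minimum at the reactant end of the path. Also, the bond orders are of Wiberg's kind, in the IAO basis.

What do N2-C9 and C6-N7 measure at the opening of the stretch? At 2% of the stretch of the path in which the bonds change, the electronic energy at B3LYP-D3(BJ)/def2-SVP in the gas phase is 10.0 kcal/mol above the minimum at the reactant end of the path, with N2-C9 at 1.40 Å (bond order 1.01), C6-N7 at 1.52 Å (0.89).

Do N2-C9 and C6-N7 change together or one after the other? Along the path C6-N7 changes before N2-C9. Where does each of them reach half of its change? C6-N7 reaches half of its change at 36% of the stretch of the path in which the bonds change, and N2-C9 reaches half of its change at 66% of that stretch. As for the profile, the path has a single stage.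

Where does the transition state lie? 63% of the stretch of the path in which the bonds change lies before the transition state. And how far have the bonds come by then? Judged by how far the bond changes have come at the transition state, 67% on average (under 40% early, over 60% late), the transition state is late; the per cent of the stretch says where it lies on the way, which is another measure. Which of the two breaking bonds trails there? At the transition state, N2-C9 is less advanced than C6-N7. And what does reaching that saddle point cost? The climb to it comes to a 34.8 kcal/mol barrier above the minimum at the reactant end of the path, in electronic energy at B3LYP-D3(BJ)/def2-SVP in the gas phase. Beside it stands a 35.5 kcal/mol barrier above the minimum at the reactant end of the path, in electronic energy at ωB97M-V/def2-TZVP//B3LYP-D3(BJ)/def2-SVP in the gas phase.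

One check remains, on the same two bonds: how much of N2-C9 and C6-N7 is left at the close of the stretch? At 98% of the stretch of the path in which the bonds change, the electronic energy at B3LYP-D3(BJ)/def2-SVP in the gas phase is 24.1 kcal/mol above the minimum at the reactant end of the path, with N2-C9 at 2.21 Å (bond order 0.11), C6-N7 at 2.71 Å (0.01). The path goes on beyond the point at 98% of that stretch: the energy there is still 15.6 kcal/mol above the minimum at the product end of the path. The step carries a reaction energy of 8.5 kcal/mol between the minima at the two ends of the path, in electronic energy at B3LYP-D3(BJ)/def2-SVP in the gas phase.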